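`C[S@@:6](=[O:2])[C:7](C)(Cc1ccco1)[CH3:8]`

Start from the drawing. S6 carries a methyl group and the oxygen O2, and its remaining bond goes to C7. C7 is a carbon with no hydrogen on it: beside S6 it bears a methyl group, the methyl carbon C8 and a methylene that leads to a furan ring. C8 holds the hydrogen H8, and O2 and C8 both sit next to the S6-C7 link. The step as drawn is `C[S@@:6](=[O:2])[C:7](C)(Cc1ccco1)[CH3:8]>>C[S:6][OH:2].C[C:7](Cc1ccco1)=[CH2:8]`.

The step drawn here, read from left to right, is a sulfoxide syn elimination.

Reading the two sides against each other: the H8-O2 bond forms, H8-C8 breaks, C7-S6 breaks, S6-O2 drops to a single bond and C8-C7 rises to a double bond. One molecule becomes two, and the furan ring is drawn alike on both sides.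

How hard should that be? The forecaster reasoned that three carbon groups on C7 would weaken the C7-S6 bond and lower the barrier. It also expected the alkene to gain from its two substituents on C7. The hydrogen on C8 should be the least activated kind, which should keep the barrier from falling dramatically. For the overall energy, the forecaster reasoned that the bonds lost and the bonds gained would roughly balance. It argued that relief at the substituted carbon would nudge the balance toward the favourable side, but it still expected a slightly endothermic reaction.

Now the energies. The level is ωB97M-V/def2-TZVP//B3LYP-D3(BJ)/def2-SVP in the gas phase, the energies are given in electronic energy and a barrier is counted from the reactant at its lowest located minimum, unless something else is named. For the saddle point, the calculation arrives at a barrier that comes to 36.5 kcal/mol in electronic energy above the reactant at its lowest located minimum at ωB97M-V/def2-TZVP//B3LYP-D3(BJ)/def2-SVP in the gas phase. The blind forecast of 27.0 kcal/mol for the barrier in electronic energy above the reactant at its lowest located minimum at ωB97M-V/def2-TZVP//B3LYP-D3(BJ)/def2-SVP in the gas phase was 9.5 kcal/mol too low.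

The path has its own starting point too, the minimum at its reactant end, and that zero carries a barrier that comes to 35.4 kcal/mol in electronic energy above the minimum at the reactant end of the path at ωB97M-V/def2-TZVP//B3LYP-D3(BJ)/def2-SVP in the gas phase.

On the level of theory, keeping the structures of the saddle point and of the minima on both sides as B3LYP-D3(BJ)/def2-SVP gave them, the barrier in electronic energy above the reactant at its lowest located minimum in the gas phase is 24.6 kcal/mol at B3LYP-D3(BJ)/def2-SVP, 27.0 kcal/mol at PBE0-D3(BJ)/def2-SVP, 32.5 kcal/mol at PBE0-D3(BJ)/def2-TZVP and 36.5 kcal/mol at ωB97M-V/def2-TZVP. Each of these can also be read as a shift. Set against B3LYP-D3(BJ)/def2-SVP, PBE0-D3(BJ)/def2-SVP//B3LYP-D3(BJ)/def2-SVP raises the barrier, counted from the reactant at its lowest located minimum, by 2.4 kcal/mol; both barriers are in electronic energy in the gas phase. And with the other basis set, set against B3LYP-D3(BJ)/def2-SVP, PBE0-D3(BJ)/def2-TZVP//B3LYP-D3(BJ)/def2-SVP raises the barrier, counted from the reactant at its lowest located minimum, by 7.9 kcal/mol; both barriers are in electronic energy in the gas phase.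

Solvent comes last, in four continuum variants. First, at B3LYP-D3(BJ)/def2-SVP, in electronic energy, a conductor-like polarizable continuum model of acetonitrile in place of the gas phase raises the barrier, counted from the reactant at its lowest located minimum, by 1.5 kcal/mol. Second, at B3LYP-D3(BJ)/def2-SVP, in electronic energy, the SMD (solvation model based on density) continuum model of acetonitrile in place of the gas phase moves the barrier, counted from the reactant at its lowest located minimum, by 0.5 kcal/mol: the two values count as about the same. Third, at B3LYP-D3(BJ)/def2-SVP, in electronic energy, a conductor-like polarizable continuum model of toluene in place of the gas phase moves the barrier, counted from the reactant at its lowest located minimum, by 0.8 kcal/mol: the two values count as about the same. Fourth, at B3LYP-D3(BJ)/def2-SVP, in electronic energy, the SMD (solvation model based on density) continuum model of toluene in place of the gas phase moves the barrier, counted from the reactant at its lowest located minimum, by 0.1 kcal/mol: the two values count as about the same.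

Now where the step leads. The path ends at a 12.4 kcal/mol reaction energy in electronic energy between the minima at the two ends of the path at ωB97M-V/def2-TZVP//B3LYP-D3(BJ)/def2-SVP in the gas phase. The same minima show a 3.7 kcal/mol reaction energy in electronic energy between the minima at the two ends of the path at B3LYP-D3(BJ)/def2-SVP in the gas phase. The separate molecules show a 19.5 kcal/mol reaction energy in electronic energy between the separate, relaxed molecules of the two sides at ωB97M-V/def2-TZVP//B3LYP-D3(BJ)/def2-SVP in the gas phase. The blind forecast of 4.0 kcal/mol for the reaction energy in electronic energy between the separate, relaxed molecules of the two sides at ωB97M-V/def2-TZVP//B3LYP-D3(BJ)/def2-SVP in the gas phase was 15.5 kcal/mol too low.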